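Two bonds have to be made between the labelled carbons of this drawing, and the atom labels name them: `O=c1o[cH:6][cH:2][cH:1][cH:9]1.CC(=O)/[CH:3]=[CH:4]/N(C)C>>CC(=O)[C@@H:3]1[C@H:6]2OC(=O)[C@H:9]([CH:1]=[CH:2]2)[C@H:4]1N(C)C`. The step drawn here, read from left to right, is a Diels-Alder reaction of a 2-pyrone with an alkene. C9-C4 and C6-C3 are the new bonds on the product side. No pair of atoms loses its bond outright. C4-C3 drops to a single bond, C9-C1 drops to a single bond, C2-C6 drops to a single bond, and C1-C2 rises to a double bond. The molecule on the left is the pyrone `O=c1[cH:9][cH:1][cH:2][cH:6]o1`, a six-membered ring that holds one oxygen atom with a carbonyl carbon next to it. Its partner `CC(=O)/[CH:3]=[CH:4]/N(C)C` is an open chain with one carbon-carbon double bond, an acetyl group at one end of that bond and a dimethylamino group at the other, drawn trans. The product `CC(=O)[C@H:3]1[C@H:4](N(C)C)[C@H:9]2[CH:1]=[CH:2][C@@H:6]1OC2=O` is a single bicyclic molecule: a six-membered all-carbon ring, bridged by the ester unit of the former pyrone. At the reacting atoms, C6 carries the ring oxygen and C9 carries the ring's carbonyl carbon, while C3 bears the acetyl group and C4 the dimethylamino group. Each of these four carbons has one hydrogen on both sides of the step. In the product all four are stereocentres, each with its configuration drawn. In this class two molecules become one; a single level serves throughout, B3LYP-D3(BJ)/def2-SVP in the gas phase, for geometries and harmonic frequencies too; the two reaction energies told here are taken between the separate, relaxed molecules of the two sides, as the product side's energy less the reactant side's. This step's reaction energy: -11.3 kcal/mol in electronic energy, -7.1 kcal/mol with zero-point energy; the correction is +4.2 kcal/mol. Every vibration keeps some energy even at absolute zero, its zero-point energy; two molecules end as one, so free motion has turned into further vibrations, and the product side holds more zero-point energy. Across all classes, over 22,029 computed steps in which two molecules become one (none larger than 28 non-hydrogen atoms), the corrections centre on a median of +4.5 kcal/mol, with four in five between +3.4 kcal/mol and +5.6 kcal/mol; for a step whose class is not counted, that gives: electronic reaction energy plus 4.5 kcal/mol, margin 1.1 kcal/mol. That count is mostly of cycloadditions, though, and a whole class of any kind can lie outside its margin. Among 317 counted steps of this class the median correction is +4.5 kcal/mol; +4.1 kcal/mol to +4.9 kcal/mol holds four in five; this step's own correction lies inside that range. For a further step of the class: add 4.5 kcal/mol to its electronic reaction energy to obtain the one with zero-point energy; margin 0.4 kcal/mol, that range's farthest reach from its median; it is the correction's spread that the margin measures: how accurate the reaction energy is at this level is another matter. The coarser rule, worked on this step, gives -6.8 kcal/mol where the calculation has -7.1 kcal/mol: 0.3 kcal/mol apart, inside the coarser rule's margin of 1.1 kcal/mol. The class's rule yields -11.3 kcal/mol plus 4.5 kcal/mol, that is -6.8 kcal/mol, and leaves 0.3 kcal/mol to the computed -7.1 kcal/mol: inside the class's margin of 0.4 kcal/mol; of the two rules neither lands nearer. On the same geometries the more reliable ωB97M-V/def2-TZVP gives this step an electronic reaction energy of -18.3 kcal/mol.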